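In `C[C:8]1=[N+:7]([O-:6])CCC1`, C8 carries a methyl group and belongs to a five-membered ring with N7 and three methylene groups. N7 has the formal plus charge, O6 has the formal minus charge and is bonded to N7 alone, and C8 has no hydrogen. In `C[C:3](C)=[CH2:1]`, C3 carries two methyl groups and no hydrogen, while C1 is a bare methylene end. So one end of the alkene has two methyl groups and the other has only hydrogens.

The whole step as drawn is `C[C:8]1=[N+:7]([O-:6])CCC1.C[C:3](C)=[CH2:1]>>C[C@@:8]12CCC[N:7]1[O:6][CH2:1][C:3]2(C)C`. As drawn, from left to right, this step is a 1,3-dipolar cycloaddition of a nitrone to an alkene.

Now the product. C8-C3 forms and O6-C1 forms. C8-N7 drops to a single bond, and C3-C1 drops to a single bond. The formal charges are gone. C8 ends up bonded to its methyl group, a ring methylene, N7 and C3. C3 ends up bonded to two methyl groups, C1 and C8. The new ring runs through C8, N7, O6, C1 and C3, so the product has two five-membered rings sharing the bond between C8 and N7.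

The saddle point and the minima on both sides were optimised at B3LYP-D3(BJ)/def2-SVP in gas phase, and each other level here is a single point on those geometries. At the saddle point the reacting atoms form a ring of five atoms. How high is that saddle point? What does each other level give for it? And how far does each one stand from the geometry's own level?

Unless something else is named, an energy here is an electronic energy at B3LYP-D3(BJ)/def2-SVP in the gas phase and a barrier is counted from the separated molecules. The starting value for these notes is a barrier of 16.7 kcal/mol at B3LYP-D3(BJ)/def2-SVP in the gas phase, in electronic energy, above the separated molecules. I keep one order for the single points: B3LYP/6-31G(d), B3LYP-D3(BJ)/def2-TZVP, M06-2X/def2-TZVP. The opening single point brings a barrier of 28.4 kcal/mol at B3LYP/6-31G(d)//B3LYP-D3(BJ)/def2-SVP in the gas phase, in electronic energy, above the separated molecules. Next in the row comes a barrier of 22.6 kcal/mol at B3LYP-D3(BJ)/def2-TZVP//B3LYP-D3(BJ)/def2-SVP in the gas phase, in electronic energy, above the separated molecules. The row closes with a barrier of 22.5 kcal/mol at M06-2X/def2-TZVP//B3LYP-D3(BJ)/def2-SVP in the gas phase, in electronic energy, above the separated molecules.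

Now the energy of the whole step, product against starting molecules. The geometry's own level gives a reaction energy of -19.2 kcal/mol at B3LYP-D3(BJ)/def2-SVP in the gas phase, in electronic energy, between the separate, relaxed molecules of the two sides. The single points, in the order above, start with a reaction energy of -9.8 kcal/mol at B3LYP/6-31G(d)//B3LYP-D3(BJ)/def2-SVP in the gas phase, in electronic energy, between the separate, relaxed molecules of the two sides. Then comes a reaction energy of -11.9 kcal/mol at B3LYP-D3(BJ)/def2-TZVP//B3LYP-D3(BJ)/def2-SVP in the gas phase, in electronic energy, between the separate, relaxed molecules of the two sides. The last entry is a reaction energy of -23.0 kcal/mol at M06-2X/def2-TZVP//B3LYP-D3(BJ)/def2-SVP in the gas phase, in electronic energy, between the separate, relaxed molecules of the two sides.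

Back to the saddle point, for the distance of each single point from the starting value, in the same order. For the opening single point, set against B3LYP-D3(BJ)/def2-SVP, B3LYP/6-31G(d)//B3LYP-D3(BJ)/def2-SVP raises the barrier, counted from the separated molecules, by 11.7 kcal/mol; both barriers are in electronic energy in the gas phase. For the next one, set against B3LYP-D3(BJ)/def2-SVP, B3LYP-D3(BJ)/def2-TZVP//B3LYP-D3(BJ)/def2-SVP raises the barrier, counted from the separated molecules, by 5.9 kcal/mol; both barriers are in electronic energy in the gas phase. For the closing one, set against B3LYP-D3(BJ)/def2-SVP, M06-2X/def2-TZVP//B3LYP-D3(BJ)/def2-SVP raises the barrier, counted from the separated molecules, by 5.8 kcal/mol; both barriers are in electronic energy in the gas phase.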